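`O=[C:9]=[CH:8]Cl.C1COC([CH:4]=[O:7])O1`

Two bonds have to be made, C8-C4 and C9-O7. Two others remain in place: C8-C9 drops to a single bond, and C4-O7 drops to a single bond. Nothing is broken outright.

Which atoms are these? C8 and C9 sit in `O=[C:9]=[CH:8]Cl`: C9 is the central carbon, double-bonded to C8 and to the terminal oxygen, and C8 carries the chlorine and one hydrogen. C4 and O7 are the carbon and the oxygen of the aldehyde group in `[O:7]=[CH:4]C1OCCO1`. That group hangs on a carbon of a five-membered ring that holds two oxygens.

What do the new links make? C8 joins C4 and C9 joins O7, so the sequence C9, C8, C4, O7 closes on itself. The product `O=[C:9]1[O:7][C@@H:4](C2OCCO2)[C@H:8]1Cl` holds a four-membered ring of three carbons and one oxygen. One ring carbon bears the chlorine, the next bears the five-membered ring, and the third keeps its oxygen as a carbonyl group. As drawn, C8 and C4 are stereocentres.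

How far apart do these atoms stand at the reactant end of the path? Two conventions come in here. Energies are given in electronic energy at B3LYP-D3(BJ)/def2-SVP in the gas phase, unless something else is named, and a barrier is counted from the complex of the two partners. Further, by bond order is meant the Wiberg bond order in the IAO basis, by charge the IAO charge. The pairs to watch are C8 with C4 and C9 with O7: 2% into the stretch of the path in which the bonds change, the electronic energy at B3LYP-D3(BJ)/def2-SVP in the gas phase stands at 11.2 kcal/mol above the complex of the two partners; C8-C4 is 2.53 Å long (bond order 0.06), C9-O7 is 2.40 Å long (0.05).

Where does the transition state lie on this path? The transition state comes at 32% of the stretch of the path in which the bonds change. Judged by how far the bond changes have come, the transition state is early.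

How high is that transition state? The calculation finds a barrier of 18.7 kcal/mol in electronic energy above the complex of the two partners at B3LYP-D3(BJ)/def2-SVP in the gas phase. Beside it stands a barrier of 20.1 kcal/mol in electronic energy above the complex of the two partners at ωB97M-V/def2-TZVP//B3LYP-D3(BJ)/def2-SVP in the gas phase.

Do the two new bonds change together, or one after the other? C8-C4 reaches half of its change at 42% of the stretch of the path in which the bonds change, and C9-O7 reaches half of its change at 46% of that stretch. Along the path the bonds change in one stage.

What is there to see at the product end? The thing to look at now is the ring with its two new bonds, C8-C4 and C9-O7. 98% into the stretch of the path in which the bonds change, the electronic energy at B3LYP-D3(BJ)/def2-SVP in the gas phase stands at 19.9 kcal/mol below the complex of the two partners; C8-C4 is 1.62 Å long (bond order 0.93), C9-O7 is 1.40 Å long (0.96).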